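What happens when the substrate and the cyclobutene meet in `O[C@@H]1[C@H](O[C@@H](n2c3c(NC(c4ccc(cc4)-[c:2]4[n:5][n:7][c:10](C)[n:1][n:8]4)=O)nccc3nc2)C1)CO.C1C[CH:3]=[CH:11]1>>O1[C@H](CO)[C@H](C[C@@H]1n1c2c(nccc2nc1)NC(=O)c1ccc([C@@:2]23[C@H:11]4[C@@H:3]([C@:10]([N:1]=[N:8]2)(C)[N:7]=[N:5]3)CC4)cc1)O`, and how large is the barrier?

Look at the bonds. Two new carbon-carbon bonds form, C2-C11 and C10-C3. C11-C3 is the double bond of the cyclobutene, and in the product it becomes single. The substrate holds a six-membered ring of four nitrogen atoms and two carbon atoms. In the product, N1-N8 and N5-N7 rise to double bonds, and N8-C2, C2-N5, C10-N1 and C10-N7 drop to single bonds. In kind, the step is a cycloaddition of an alkene to a tetrazine, as far as the bicycle that still holds nitrogen.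

Now the groups on the reacting atoms. C10 carries a methyl group. C2 carries a benzene ring, and that ring bears an amide group leading on to a fused ring system with a sugar ring on it. C3 and C11 each carry one hydrogen and one methylene of the four-membered ring. The two alkene carbons are alike in what they carry, and the two ring carbons of the substrate are different. That raises some questions. Which new bond is the shorter one at the saddle point? How far has each bond changed there? Which partner gives up electrons? What is the barrier? The neural network potential OrbMol v2 produced both geometries and energies. The potential was fitted to ωB97M-V/def2-TZVPD. Geometries and energies both carry a correction from a small network trained on like steps at the potential's target DFT level.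

Take the lengths. C10-C3 at the transition state, 2.12 Å, is shorter than C2-C11, 2.18 Å. The product side has C2-C11 measuring 1.55 Å at the path's product end and C10-C3 measuring 1.54 Å at the product end.

For the changes in the bonds, note that GFN2-xTB gave the Wiberg bond orders and the charges. The new bonds carry a C2-C11 bond order of 0.27 in the transition structure and a C10-C3 bond order of 0.31. The alkene bond of the cyclobutene shows a C11-C3 bond order of 1.52. The nitrogen-nitrogen bonds of the ring show an N1-N8 bond order of 1.55 and an N5-N7 bond order of 1.54. Around C2 the ring has an N8-C2 bond order of 1.23 and a C2-N5 bond order of 1.24. Around C10 it has a C10-N1 bond order of 1.23 and a C10-N7 bond order of 1.23.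

And the electrons? The cyclobutene has given up electron density at the saddle point, and the substrate has taken up electron density at the transition state.

Now the energies. For these, gas-phase electronic energy is meant, measured from the separate molecules. For this step the computation gives an 8.5 kcal/mol barrier. What of the bicycle that holds both new bonds? It comes with a -29.7 kcal/mol reaction energy, between the separated, relaxed molecules of both sides. The path was followed from a single initial conformer.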